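Let us start at the reactant end of the path, with every bond still as drawn. You have `[H]/N=C1\O[C@@H](C)[O:4][CH2:3]1`, a ring of five atoms. Walk round it with me. C3 is a ring carbon that carries two hydrogens, H3a and H3b. On one side C3 is bonded to the ring oxygen O4, on the other to the carbon that bears the imine group. O4 leads on to the carbon with the methyl group, and a further ring oxygen closes the circle.

What does the reaction ask of this molecule? Look at the whole of it: `[H]/N=C1\O[C@@H](C)[O:4][CH2:3]1>>[H]/N=C1\O[C@@H](C)[O+:4]=[C-:3]1.[H][H]`. Both hydrogens leave the same carbon. C3-H3a breaks, C3-H3b breaks, and H3a-H3b forms, so the two hydrogens depart as a molecule of hydrogen, `[H][H]`. The ring stays behind as `[H]/N=C1\O[C@@H](C)[O+:4]=[C-:3]1`, drawn with a negative formal charge on C3 and a positive one on O4, and O4-C3 rises to a double bond. Which atoms do the work? Only three, C3, H3a and H3b, and at the transition state they form a ring of three atoms.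

That leaves you with questions that the drawing alone leaves open. How do the two hydrogens stand relative to C3 and to each other along the way? Where on the path does the transition state lie? How high is it?

Two conventions, and then we walk. On words: by bond order is meant the Wiberg bond order in the IAO basis, by charge the IAO charge. On energies: barriers are counted from the minimum at the reactant end of the path; unless something else is named they are given in electronic energy, in the gas phase, at B3LYP-D3(BJ)/def2-SVP.

Take a point near the start of the stretch and look at the triangle of C3, H3a and H3b. Ask of each carbon-hydrogen bond how long it is, and ask how close the two hydrogens have come. The calculation finds that 5% into the stretch of the path in which the bonds change, the electronic energy at B3LYP-D3(BJ)/def2-SVP in the gas phase stands at 51.1 kcal/mol above the minimum at the reactant end of the path; H3a-H3b is 1.43 Å long (bond order 0.02), C3-H3a is 1.10 Å long (0.90), C3-H3b is 1.42 Å long (0.80).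

Now keep your eye on the same three distances and move on along the path. What you want to see next is the top: the separation of the two hydrogens there, and what remains of each link to C3. Where is that top? According to the calculation, the transition state lies at 47% of the stretch of the path in which the bonds change. And what does the triangle look like there? In the calculated path, 47% into the stretch of the path in which the bonds change, the electronic energy at B3LYP-D3(BJ)/def2-SVP in the gas phase stands at 87.5 kcal/mol above the minimum at the reactant end of the path; H3a-H3b is 0.92 Å long (bond order 0.46), C3-H3a is 1.32 Å long (0.49), C3-H3b is 1.89 Å long (0.39).

Does the path pause anywhere between the two ends? The calculation finds that the path runs in one stage. How do the loss of one hydrogen from carbon and the making of the new bond compare at the top? By the computed bond orders, at the transition state, C3-H3a and H3a-H3b are about equally far along.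

And the price of the step? For the path you have just walked the calculation gives a barrier of 87.5 kcal/mol in electronic energy above the minimum at the reactant end of the path at B3LYP-D3(BJ)/def2-SVP in the gas phase. With the energy taken again on the same geometries, the calculation gives a barrier of 91.7 kcal/mol in electronic energy above the minimum at the reactant end of the path at ωB97M-V/def2-TZVP//B3LYP-D3(BJ)/def2-SVP in the gas phase.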